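The bonds to be broken and made can be read, label by label, from the reaction as drawn: `COC(=O)[C:5]1=[CH:7][C@H:10]2[CH2:3][CH2:2][C@@H:4]1[C:6](C#N)=[C:1]2C#N>>COC(=O)[c:5]1[cH:7][cH:10][c:1](C#N)[c:6](C#N)[cH:4]1.[CH2:3]=[CH2:2]`. As drawn, from left to right, this step is a retro-Diels-Alder loss of an alkene from a bicyclooctadiene to an arene. C10-C3 and C4-C2 are the two bonds that break, and no bond forms between atoms that were unbonded in the reactant. The reactant has two bridgehead carbons, C4 and C10, each carrying one hydrogen, and three bridges join them. The first bridge is C5 and C7, held by a double bond, with the methyl ester group on C5 and a hydrogen on C7. The second is C6 and C1, also joined by a double bond, and each of these carbons carries a cyano group. The third is saturated: two methylene groups, C2 and C3, joined by a single bond and free of substituents. C5 and C6 are both bonded to C4, while C7, C1 and C3 are bonded to C10. Every bridge has two atoms, so each ring of the skeleton has six members. With the saturated bridge gone, C4, C5, C7, C10, C1 and C6 make up a benzene ring. C10-C7, C10-C1, C5-C4 and C4-C6 gain double-bond character, and C7-C5 and C6-C1, the two double bonds of the reactant, become ring bonds of the arene. The ring bears the ester group on C5, para to the cyano group on C1, and hydrogens on C4, C7 and C10. C2-C3 rises to a double bond, and those two carbons leave as ethene. Electronic energies in the gas phase, barriers from the reactant at its lowest located minimum; both levels on geometries from B3LYP-D3(BJ)/def2-SVP. Between M06-2X/def2-TZVP and ωB97M-V/def2-TZVP this step's barrier moves by +3.2 kcal/mol: from 33.1 kcal/mol to 36.3 kcal/mol. Among the 112 steps of its class computed alike the median move is +3.2 kcal/mol; between +2.9 kcal/mol and +3.5 kcal/mol lie eight of ten: this step lies inside that span. In eight of ten or more of these steps the class's median, added to the barrier at M06-2X/def2-TZVP, gave the barrier at ωB97M-V/def2-TZVP to within 0.3 kcal/mol: on a next step of the class computed alike allow for that much. On this step itself 33.1 kcal/mol with the median added gives 36.3 kcal/mol, 0.0 kcal/mol from the 36.3 kcal/mol at ωB97M-V/def2-TZVP: within that allowance; without the median added the miss is 3.2 kcal/mol; this step is one of the 112 steps counted.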